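What has to change in `CS[CH2:4]/[CH:8]=[CH:2]\[CH:9]=[CH2:7]` to reach `CS/[CH:4]=[CH:8]/[CH:2]=[CH:9]\[CH3:7]`? One bond to hydrogen, H4-C4, breaks, and one, H4-C7, forms. H4 leaves the carbon next to sulfur and arrives at the terminal methylene end of the chain. The double bonds move along with it. C4-C8 rises to a double bond and C8-C2 drops to a single bond. C2-C9 rises to a double bond and C9-C7 drops to a single bond. The carbon skeleton and the methylthio group keep their connections, so the two sides are isomers, and the whole event is one step.

That is what the drawings say. They give no height for the saddle point, and a height means nothing until its conventions are fixed. Here barriers are counted from the reactant at its lowest located minimum; unless something else is named they are given in electronic energy, in the gas phase, at B3LYP-D3(BJ)/def2-SVP. That level is also the one at which the saddle point and the minima on both sides were optimised; each further level is a single point on those geometries.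

How high is the climb at the geometry's own level? The calculation gives a barrier of 34.9 kcal/mol in electronic energy above the reactant at its lowest located minimum at B3LYP-D3(BJ)/def2-SVP in the gas phase. And where does the product end up against the reactant? For this the calculation gives a reaction energy of -2.9 kcal/mol in electronic energy between the separate, relaxed molecules of the two sides at B3LYP-D3(BJ)/def2-SVP in the gas phase.

How much of this belongs to the step, and how much to the functional and basis set chosen? Take the second functional, with its own basis set. The calculation gives a barrier of 33.8 kcal/mol in electronic energy above the reactant at its lowest located minimum at PBE0-D3(BJ)/def2-TZVP//B3LYP-D3(BJ)/def2-SVP in the gas phase. Set against the starting value, going from B3LYP-D3(BJ)/def2-SVP to PBE0-D3(BJ)/def2-TZVP//B3LYP-D3(BJ)/def2-SVP, in electronic energy in the gas phase, lowers the barrier, counted from the reactant at its lowest located minimum, by 1.1 kcal/mol. The balance between the two sides comes out as a reaction energy of -3.3 kcal/mol in electronic energy between the separate, relaxed molecules of the two sides at PBE0-D3(BJ)/def2-TZVP//B3LYP-D3(BJ)/def2-SVP in the gas phase.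

What does the third functional say of the same saddle point? The calculation gives a barrier of 36.7 kcal/mol in electronic energy above the reactant at its lowest located minimum at ωB97X-D/def2-SVP//B3LYP-D3(BJ)/def2-SVP in the gas phase. Here going from B3LYP-D3(BJ)/def2-SVP to ωB97X-D/def2-SVP//B3LYP-D3(BJ)/def2-SVP, in electronic energy in the gas phase, raises the barrier, counted from the reactant at its lowest located minimum, by 1.8 kcal/mol. For the two isomers the calculation gives a reaction energy of -2.7 kcal/mol in electronic energy between the separate, relaxed molecules of the two sides at ωB97X-D/def2-SVP//B3LYP-D3(BJ)/def2-SVP in the gas phase.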